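Look at what stands around the reacting atoms in `COC(=O)[C:9]([C:6](C(F)(F)F)=[CH2:5])=[N+:8]=[N-:7]>>COC(=O)[C:9]1=[C:6](C(F)(F)F)[CH2:5][N:7]=[N:8]1`: C9 carries a methyl ester group and the diazo nitrogens N8 and N7, and its neighbour C6 carries a trifluoromethyl group and the methylene end C5. As drawn, from left to right, this step is a 1,5-electrocyclisation of a vinyldiazo compound to a 3H-pyrazole. What is the reactant, then? It is an open chain: C5 is the end of the vinyl unit, N7 is the end of the diazo unit, and C6, C9 and N8 lie between them. N8 bears a formal plus charge and N7 a formal minus charge. Which bond is new? C5-N7 forms, and it closes a five-membered ring of C5, C6, C9, N8 and N7. What happens along the carbon chain? C5-C6 drops to a single bond, and C6-C9 rises to a double bond, while the adjoining C9-N8 drops to a single bond. And the product? It carries no formal charges, and C5 is now a ring methylene bonded to N7. Both barriers are electronic energies in the gas phase, counted from the reactant at its lowest located minimum, on geometries from B3LYP-D3(BJ)/def2-SVP. The barrier of this step: 34.4 kcal/mol at B3LYP/def2-SVP; 34.1 kcal/mol at B3LYP-D3(BJ)/def2-SVP; the move, -0.3 kcal/mol. The 65 steps of its class computed alike show -0.3 kcal/mol in the median for that change, eight of ten between -0.7 kcal/mol and -0.1 kcal/mol: this step lies inside that span. The class's median move is small, -0.3 kcal/mol, so it is the allowance that counts; what carries over to a next step computed alike is the barrier at B3LYP/def2-SVP plus the class's median, with an allowance of 0.4 kcal/mol, as an estimate of the barrier at B3LYP-D3(BJ)/def2-SVP: the sum lay that near in eight of ten or more of the steps counted. If nothing is added, this step's barrier at B3LYP/def2-SVP is 0.3 kcal/mol off the one at B3LYP-D3(BJ)/def2-SVP; the class's median added gives a sum of 34.1 kcal/mol, 0.0 kcal/mol away: within the allowance. This step is itself among the 65 steps counted.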